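We begin at the reactant end of the path, with every bond as we draw it on the board. Here is the whole step, left to right: `CC(C)(C1CCC1)[C:6]#[CH:3].C[B:1](Cl)[Cl:4]>>CC(C)(C1CCC1)/[C:6](=[CH:3]/[Cl:4])[B:1](C)Cl`.

Let us read the left-hand side slowly. The alkyne carries a quaternary carbon with two methyl groups and a four-membered ring. That quaternary carbon is bonded to C6, and C6 is joined by the triple bond to C3, the terminal carbon with its one hydrogen. In the other molecule B1 holds a methyl group and two chlorines, and we mark one of the chlorines as Cl4. On the right-hand side the drawing has B1 bonded to C6 and Cl4 bonded to C3, while B1 keeps its methyl group and its other chlorine.

As drawn, from left to right, this step is a haloboration of an alkyne, boron and the halogen adding to one side over four centres.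

We write the bond changes beside the drawing: C6-B1 forms, C3-Cl4 forms, B1-Cl4 breaks. The carbon-carbon link C6-C3 is drawn triple on the left and double on the right. Cl4 has B1 as its partner on the left and C3 on the right.

Before any number goes up, we fix our terms. The level is B3LYP-D3(BJ)/def2-SVP in the gas phase, the energies are given in electronic energy and a barrier is counted from the complex of the two partners, unless something else is named. By bond order is meant the Wiberg bond order in the IAO basis.

Now we take the path from the reactant end and keep our eyes on B1, C6, C3 and Cl4. 24% of the way along the stretch of the path in which the bonds change, the electronic energy at B3LYP-D3(BJ)/def2-SVP in the gas phase lies 17.1 kcal/mol above the complex of the two partners; C6-B1 measures 2.13 Å (bond order 0.26), C3-Cl4 measures 2.72 Å (0.02), B1-Cl4 measures 1.84 Å (0.99).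

We move on to the top of the climb. Where does the transition state lie? The transition state lies at 50% of the stretch of the path in which the bonds change. And how high does it stand? The calculation gives a 21.9 kcal/mol barrier above the complex of the two partners, in electronic energy at B3LYP-D3(BJ)/def2-SVP in the gas phase. Beside it stands a 23.7 kcal/mol barrier above the complex of the two partners, in electronic energy at ωB97M-V/def2-TZVP//B3LYP-D3(BJ)/def2-SVP in the gas phase. How far have the bond changes come at that point? Judged by how far the bond changes have come at the transition state, 43% on average (under 40% early, over 60% late), the transition state is central; the per cent of the stretch says where it lies on the way, which is another measure.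

With two new bonds on the board, which of them has come further there? C6-B1 is further along than C3-Cl4 at the transition state. And how does the breaking bond B1-Cl4 stand against C6-B1 at that point? At the transition state, B1-Cl4 is less advanced than C6-B1.

Do the three drawn bonds change together or one after the other? Along the path C3-Cl4 lags behind C6-B1, and along the path B1-Cl4 lags behind C6-B1. Along the path C3-Cl4 and B1-Cl4 change together. The path has a single stage.

We turn to the other side of the saddle point, and the atom to look at is Cl4, with its two bonds to B1 and C3. 98% of the way along the stretch of the path in which the bonds change, the electronic energy at B3LYP-D3(BJ)/def2-SVP in the gas phase lies 0.3 kcal/mol above the complex of the two partners; C6-B1 measures 1.57 Å (bond order 0.94), C3-Cl4 measures 1.80 Å (0.97), B1-Cl4 measures 2.58 Å (0.16). From the point at 98% of that stretch the energy has 6.1 kcal/mol yet to fall to the minimum at the product end of the path. The step as a whole has a reaction energy that comes to -5.8 kcal/mol between the minima at the two ends of the path, in electronic energy at B3LYP-D3(BJ)/def2-SVP in the gas phase.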